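Two transition states of different shape connect one reactant to one product: how far apart do their barriers lie, and what at the saddle points goes along with that gap? The reactant is `CO[C:4](=[CH2:1])[O:3][CH2:7][C:5](C(F)F)=[CH2:6]`. C4 carries the methoxy group and O3, and it is double-bonded to the methylene carbon C1. O3 is joined to C7, a methylene carbon attached to C5, and C5 bears the difluoromethyl group and a double bond to the methylene carbon C6. The atoms C1, C4, O3, C7, C5 and C6 thus make up a chain, and C1 and C6 are its two ends.

The change is `CO[C:4](=[CH2:1])[O:3][CH2:7][C:5](C(F)F)=[CH2:6]>>CO[C:4]([CH2:1][CH2:6][C:5](C(F)F)=[CH2:7])=[O:3]`. C1-C6 forms and O3-C7 breaks. C4-O3 rises to a double bond, C7-C5 rises to a double bond, C1-C4 drops to a single bond and C5-C6 drops to a single bond. The product, `[CH2:7]=[C:5]([CH2:6][CH2:1][C:4](=[O:3])OC)C(F)F`, is a methyl ester that keeps the difluoromethyl group on C5.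

Both paths share this list of bonds, and in both the reacting atoms form a ring of six atoms at the transition state. They differ by the shape of that ring: one path goes through a boat, the other through a chair. How long are C1-C6 and O3-C7 at each saddle point? How far has the bond change come on each path? What barrier does each path have from the shared reactant?

In what comes next, by bond order is meant the Wiberg bond order in the IAO basis, at B3LYP-D3(BJ)/def2-SVP. Take the boat path. Its optimised transition state has lengths of 2.49 Å for C1-C6 and 1.83 Å for O3-C7 at the boat transition state, and on average the two forming and breaking bonds stand at 36% of their change in bond order. Now the chair path. Its optimised transition state has lengths of 2.33 Å for C1-C6 and 1.75 Å for O3-C7 at the chair transition state, and on average the two forming and breaking bonds stand at 35% of their change in bond order. Across the pair, the transition state is early in both paths.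

With both structures in hand, the question of height comes up. Throughout, barriers are counted from the reactant at its lowest located minimum; unless something else is named they are given in electronic energy, in the gas phase, at ωB97M-V/def2-TZVP//B3LYP-D3(BJ)/def2-SVP. Setting the two paths side by side, from the boat path to the chair path the barrier in electronic energy above the reactant at its lowest located minimum at ωB97M-V/def2-TZVP//B3LYP-D3(BJ)/def2-SVP in the gas phase goes down by 3.2 kcal/mol, from 26.6 kcal/mol to 23.4 kcal/mol. The chair path is favoured over the boat path, of the paths computed. For the same two transition states, the barrier in electronic energy above the reactant at its lowest located minimum at B3LYP-D3(BJ)/def2-SVP in the gas phase on the chair path, 19.3 kcal/mol, is lower than that on the boat path, 21.2 kcal/mol. Both paths end in the same product, and the reaction energy in electronic energy between the separate, relaxed molecules of the two sides at ωB97M-V/def2-TZVP//B3LYP-D3(BJ)/def2-SVP in the gas phase on the boat path, -37.2 kcal/mol, and that on the chair path, -37.2 kcal/mol, are about the same.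

What separates the two saddle points? The mean progress of the two bonds is the obvious place to start. The mean share of their change in bond order that the two forming and breaking bonds have made at the boat transition state, 36%, and that at the chair transition state, 35%, are about the same. A second question is how evenly the two bonds change on each path. Here the synchronicity at the boat transition state, 0.72, is smaller than that at the chair transition state, 0.89. Which bond has moved on in the boat structure? At the boat transition state, O3-C7 is further along than C1-C6.

The breaking bond comes next. O3-C7 at the chair transition state, 1.75 Å, is shorter than that bond at the boat transition state, 1.83 Å. That leaves the forming bond. Does the C1-C6 distance at the transition state go along with the barrier?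

In this pair the lower barrier in electronic energy above the reactant at its lowest located minimum at ωB97M-V/def2-TZVP//B3LYP-D3(BJ)/def2-SVP in the gas phase goes with the shorter C1-C6 distance at the transition state.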